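The bonds to make and break in `O=[C:1]([N:6]=[N+:3]=[N-:2])[CH2:8]CC(F)F>>[N:2]#[N:3].O=[C:1]=[N:6][CH2:8]CC(F)F` are these: C8-N6 forms, C8-C1 breaks and N6-N3 breaks. The step drawn here, read from left to right, is a Curtius rearrangement.

Start with the drawing. On the left, C1 is the carbonyl carbon, and it holds three neighbours: the oxygen, N6 and C8. N6 is the inner nitrogen of a row of three, N6, N3 and N2, with a formal plus charge on N3 and a formal minus charge on N2. C8 is a methylene carbon; the chain goes on from it through a second methylene group to a carbon with two fluorines and one hydrogen. None of the bonds further out in that chain changes.

On the right there are two molecules. N3 and N2 have left as `[N:2]#[N:3]`, drawn with a triple bond. What remains is `O=[C:1]=[N:6][CH2:8]CC(F)F`, where C1 stands between the oxygen and N6, with a double bond to each, and C8 hangs on N6. So the carbon chain has to change its partner, from C1 to N6, and N6 has to give up N3. C1-N6 rises to a double bond. The atom count is easy to check: two nitrogens leave and one stays. No ring is drawn on either side, and the right-hand side carries no formal charges. One molecule goes in and two come out.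

That is three bond changes in one drawing, and it leaves some plain questions. Does N6-N3 go on its own, with the chain moving over as a separate event, or do these bonds change as one? Where on the path does the transition state lie? How high is the climb to it? And how much energy lies between the two ends?

Some ground rules for the numbers: the level is B3LYP-D3(BJ)/def2-SVP in the gas phase and the energies are given in electronic energy, unless something else is named; a barrier is counted from the minimum at the reactant end of the path. Bond orders are Wiberg bond orders in the IAO basis.

Stop at the highest point of the path and look at the three bonds named at the start. 26% into the stretch of the path in which the bonds change, the electronic energy at B3LYP-D3(BJ)/def2-SVP in the gas phase stands at 36.7 kcal/mol above the minimum at the reactant end of the path; C8-N6 is 2.17 Å long (bond order 0.17), C8-C1 is 1.59 Å long (0.78), N6-N3 is 1.83 Å long (0.45).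

How high is the climb? The calculation arrives at a barrier of 36.7 kcal/mol in electronic energy above the minimum at the reactant end of the path at B3LYP-D3(BJ)/def2-SVP in the gas phase. Beside it stands a barrier of 28.1 kcal/mol in electronic energy above the minimum at the reactant end of the path at ωB97M-V/def2-TZVP//B3LYP-D3(BJ)/def2-SVP in the gas phase.

Where does that put the transition state? The transition state comes at 26% of the stretch of the path in which the bonds change, and judged by how far the bond changes have come, the transition state is early.

And the sequence of the bonds? Along the path the bonds change in one stage. Along the path C8-N6 lags behind N6-N3, and along the path N6-N3 changes before C8-C1. Bond by bond, N6-N3 is half changed at 17% of the stretch of the path in which the bonds change; C8-N6 is half changed at 53% of that stretch; C8-C1 is half changed at 47% of that stretch.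

Past the top, the same three bonds are the ones to look at again, with the chain carbon between its old partner and its new one. 75% into the stretch of the path in which the bonds change, the electronic energy at B3LYP-D3(BJ)/def2-SVP in the gas phase stands at 3.9 kcal/mol below the minimum at the reactant end of the path; C8-N6 is 1.69 Å long (bond order 0.76), C8-C1 is 1.96 Å long (0.16), N6-N3 is 2.49 Å long (0.02).

At 75% of that stretch the path is not yet at its end: the energy there lies 40.8 kcal/mol above the minimum at the product end of the path. The step has a reaction energy in electronic energy between the minima at the two ends of the path at B3LYP-D3(BJ)/def2-SVP in the gas phase that comes to -44.7 kcal/mol. This step's reaction energy is better taken from ωB97M-V/def2-TZVP, which on the same geometries gives -52.4 kcal/mol.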